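What do the drawn structures say before any energy is asked for? In `C[C@@:9](C(=O)C(F)(F)F)([CH2:3][CH:8]=[CH2:1])[CH:2]=[CH2:7]` the carbon C9 is quaternary: it bears a methyl group, a trifluoroacetyl group, a vinyl group through C2, and an allyl group through C3. C7 is the methylene end of the vinyl group, C1 the methylene end of the allyl group, and C8 lies between C3 and C1. The ketone carbon is bonded directly to C9, and the trifluoromethyl group lies one atom beyond it.

Which bonds must change to reach `C/[C:9](C(=O)C(F)(F)F)=[CH:2]\[CH2:7][CH2:1][CH:8]=[CH2:3]`? C1-C7 forms between the two methylene ends. C3-C9 breaks at the quaternary carbon. C8-C3 rises to a double bond, and so does C9-C2, which places the new double bond next to the ketone. C1-C8 drops to a single bond, as does C2-C7. At the saddle point the reacting atoms form a ring of six atoms, and its shape is boat, with the ketone's carbonyl group s-cis to the developing C9-C2 double bond.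

The saddle point and the minima on both sides were optimised at B3LYP-D3(BJ)/def2-SVP; every other level named below is a single point on those geometries. What has to be fixed before a barrier means anything? The convention comes next: unless something else is named, an energy here is an electronic energy at B3LYP-D3(BJ)/def2-SVP in the gas phase, and a barrier is counted from the reactant at its lowest located minimum.

How far does the number differ once the level is changed? Take the nearest relative by name: going from B3LYP-D3(BJ)/def2-SVP to B3LYP/6-31G(d)//B3LYP-D3(BJ)/def2-SVP, in electronic energy in the gas phase, raises the barrier, counted from the reactant at its lowest located minimum, by 1.7 kcal/mol. What of a differently named level? For this saddle point, going from B3LYP-D3(BJ)/def2-SVP to M06-2X/6-311+G(d,p)//B3LYP-D3(BJ)/def2-SVP, in electronic energy in the gas phase, raises the barrier, counted from the reactant at its lowest located minimum, by 8.4 kcal/mol. There remain two levels that share a name and differ in basis set. With the one, going from B3LYP-D3(BJ)/def2-SVP to ωB97X-D/6-311+G(d,p)//B3LYP-D3(BJ)/def2-SVP, in electronic energy in the gas phase, raises the barrier, counted from the reactant at its lowest located minimum, by 9.6 kcal/mol. With the other, going from B3LYP-D3(BJ)/def2-SVP to ωB97X-D/def2-SVP//B3LYP-D3(BJ)/def2-SVP, in electronic energy in the gas phase, raises the barrier, counted from the reactant at its lowest located minimum, by 10.4 kcal/mol.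

And how high is the barrier itself in each case? In the same order, on the geometries optimised at B3LYP-D3(BJ)/def2-SVP, the saddle point's and those of the minima on both sides, the barrier in electronic energy above the reactant at its lowest located minimum in the gas phase comes to 30.7 kcal/mol at B3LYP-D3(BJ)/def2-SVP, 32.4 kcal/mol at B3LYP/6-31G(d), 39.1 kcal/mol at M06-2X/6-311+G(d,p), 40.3 kcal/mol at ωB97X-D/6-311+G(d,p) and 41.1 kcal/mol at ωB97X-D/def2-SVP.

What is left is the energy of the step from one side to the other. The geometry's own level yields a reaction energy of -7.4 kcal/mol in electronic energy between the separate, relaxed molecules of the two sides at B3LYP-D3(BJ)/def2-SVP in the gas phase. The second single point has a reaction energy of -5.2 kcal/mol in electronic energy between the separate, relaxed molecules of the two sides at M06-2X/6-311+G(d,p)//B3LYP-D3(BJ)/def2-SVP in the gas phase. The third comes out as a reaction energy of -6.7 kcal/mol in electronic energy between the separate, relaxed molecules of the two sides at ωB97X-D/6-311+G(d,p)//B3LYP-D3(BJ)/def2-SVP in the gas phase.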